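In `O=[S:4](c1ccco1)c1ccco1.C[C:3](=[O:1])[O:7][OH:5]>>O=[S:4](c1ccco1)(c1ccco1)=[O:5].C[C:3]([OH:1])=[O:7]`, the bonds to be made are S4-O5 and H5-O1, and the bonds to be broken are O5-H5 and O5-O7. The step drawn here, read from left to right, is an oxidation of a sulfoxide to a sulfone by a peracid. The barrier is computed for the neutral sulfoxide and the neutral peracid in the gas phase, so it gives no rate, and this step alone does not show how a sulfoxide compares with its sulfide. The sulfoxide `O=[S:4](c1ccco1)c1ccco1` has S4 as its reacting atom, with three neighbours as drawn: one oxygen joined by a double bond and two furan rings. Each ring has five members, four carbons and one oxygen, and is attached to S4 through the ring carbon next to that oxygen. The peracid `C[C:3](=[O:1])[O:7][OH:5]` carries a methyl group on C3, which is also joined to O1 by a double bond and to O7 by a single bond. O7 is joined to O5, and O5 bears H5 at the end of the chain. Along that chain, C3 and O7 stand between O1 and O5. Three of the four bonds named meet at O5, the oxygen that ends up on S4. H5 ends on O1, the oxygen that carries the double bond to C3 in the peracid. The C3-O1 bond drops to a single bond, and the O7-C3 bond rises to a double bond. The sulfone `O=[S:4](=[O:5])(c1ccco1)c1ccco1` has O5 as a second double-bonded oxygen on S4, which now bears four neighbours, and the acetic acid `C[C:3](=[O:7])[OH:1]` has a hydroxyl group made of O1 and H5 on C3. Gas phase, electronic energies, barriers from the separated molecules; the geometries come from B3LYP-D3(BJ)/def2-SVP. This step's barrier is 7.7 kcal/mol at B3LYP-D3(BJ)/def2-SVP and 9.1 kcal/mol at B3LYP-D3(BJ)/def2-TZVP: it moves by +1.4 kcal/mol. Its class, 44 steps computed alike, has a median of +1.0 kcal/mol for that change, with eight of ten from +0.3 kcal/mol to +1.9 kcal/mol: this step lies inside that span. Take the barrier at B3LYP-D3(BJ)/def2-SVP of a next step computed alike and add the median of its class; the barrier at B3LYP-D3(BJ)/def2-TZVP should lie within 0.9 kcal/mol of that: in the class itself that held for eight of ten or more of the steps. Taken as it is, this step's barrier at B3LYP-D3(BJ)/def2-SVP misses the one at B3LYP-D3(BJ)/def2-TZVP by 1.4 kcal/mol; once the median is added the distance is 0.4 kcal/mol (the sum: 8.7 kcal/mol): within the allowance. This step is itself among the 44 steps counted.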